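Student: Which bonds have to change when this amide splits into two molecules, and how much does its barrier depend on the kind of calculation?

Tutor: In `C=[CH:8][C@H:4](O)[C:6](=[O:7])[N:5](C)C>>O[CH:4]=[C:6]=[O:7].C=[CH:8][N:5](C)C`, N5-C8 has to form, and C4-C8 and N5-C6 have to break. A carbon-nitrogen bond forms, a carbon-carbon bond breaks, a carbon-nitrogen bond breaks and a carbon-carbon single bond becomes a double bond: this pattern the step shares with the other members of its class, steps that start from one molecule, all from two public data sets, all recomputed alike. The class takes in which changing bonds share an atom and leaves out all else in a structure; in size the members go up to 10 non-hydrogen atoms.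

Let us take the reactant slowly. It is a tertiary amide, one open chain in which C8, C4, C6 and N5 stand in a row. C6 is the carbonyl carbon, double-bonded to O7, and O7 has no other partner. The nitrogen, N5, carries two methyl groups besides its bond to C6. C6 is also bonded to C4, a stereocentre that bears a hydroxyl group and a hydrogen. The fourth bond of C4 goes to C8, the inner carbon of a vinyl group, and C8 bears a hydrogen and the terminal methylene. In the reactant, N5 and C8 are joined only through C6 and C4.

At the saddle point, C4, C6, N5 and C8 form a ring of four atoms, with O7 outside it. Two molecules come out of the step. One is hydroxyketene, in which C4-C6 has risen to a double bond, so that C6 bears double bonds to both C4 and O7, and C4 is a stereocentre no longer. The other is an enamine, in which N5 bears the two methyl groups and the vinyl group through C8.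

Gas phase, electronic energies, barriers from the minimum at the reactant end of the path; the geometries come from B3LYP-D3(BJ)/def2-SVP. This step's barrier reads 91.2 kcal/mol at M06-2X/def2-TZVP and 91.7 kcal/mol at ωB97M-V/def2-TZVP, a move by +0.5 kcal/mol. The 419 steps of its class computed alike show +0.1 kcal/mol in the median for that change, eight of ten between -1.2 kcal/mol and +1.2 kcal/mol: this step lies inside that span. In the median the class hardly moves, by +0.1 kcal/mol: what matters is the allowance; take the barrier at M06-2X/def2-TZVP of a next step computed alike and add the median of its class; the barrier at ωB97M-V/def2-TZVP should lie within 1.3 kcal/mol of that: of the steps counted, eight of ten or more bear that out. This step's own two misses: 0.5 kcal/mol with nothing added, 0.4 kcal/mol with the median added (91.3 kcal/mol against 91.7 kcal/mol); the second is within the allowance. This step belongs to the 419 steps counted.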